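Methyl groups sit on or next to the reacting atoms of both molecules: `C[CH:2]=[O:8].CC1C[CH:7](C)[C:6]1=O>>CC1C[CH:7](C)[CH:2](C)[O:8][C:6]1=O`. A carbon-carbon bond forms, a carbon-oxygen bond forms, a carbon-carbon bond breaks and a carbon-oxygen double bond becomes a single bond: this step and the other members of its class, steps that start from two molecules, taken from a public data set and computed anew, share this pattern of bonds. The sorting looks at the changing bonds and at which of them share an atom, at nothing beyond in the molecules; the members hold up to 10 non-hydrogen atoms.

One molecule is acetaldehyde. Its carbonyl carbon C2 carries a methyl group and a hydrogen, and its carbonyl oxygen is O8. The other molecule is a cyclobutanone, a four-membered carbon ring with a ketone in it. Its ketone carbon is C6. On each side of C6 stands a ring carbon bearing a methyl group and a hydrogen, and one of these two carbons is C7. The fourth ring atom is a methylene group, which links C7 to the other methyl-bearing carbon.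

C7-C6 breaks, so the four-membered ring opens at the bond between the ketone carbon and C7. C2-C7 forms, a new carbon-carbon bond from the aldehyde carbon to the methyl-bearing ring carbon. C6-O8 forms, a new carbon-oxygen bond from the ketone carbon to the aldehyde oxygen. C2-O8 drops to a single bond. At the saddle point, C2, C7, C6 and O8 make up a ring of four reacting atoms.

The product is a six-membered cyclic ester, with both atoms of the aldehyde's carbonyl group now built into the ring. C2 bears O8, C7, its methyl group and a hydrogen. C6 is the ester carbonyl carbon, bonded to O8, and C7 bears C2 in place of C6.

Both barriers are electronic energies in the gas phase, counted from the separated molecules, on geometries from B3LYP-D3(BJ)/def2-SVP. Between B3LYP/def2-SVP and B3LYP-D3(BJ)/def2-SVP this step's barrier moves by -8.1 kcal/mol: from 54.3 kcal/mol to 46.2 kcal/mol. The class's own record, 73 steps computed alike: a median move of -5.4 kcal/mol, eight of ten from -7.3 kcal/mol to -4.3 kcal/mol: this step lies under the lower end of that span. To estimate the barrier at B3LYP-D3(BJ)/def2-SVP of a next step computed alike, take its barrier at B3LYP/def2-SVP, add the median of the class and keep 1.9 kcal/mol as allowance; eight of ten or more of the counted steps lay inside. Left as it stands, this step's 54.3 kcal/mol at B3LYP/def2-SVP lies 8.1 kcal/mol from its barrier at B3LYP-D3(BJ)/def2-SVP; once the median is added the distance is 2.7 kcal/mol (the sum: 48.9 kcal/mol): outside the allowance. This step is one of the 73 steps counted.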